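One look at `C[C:4](=[O:9])[C:3](C1CCC1)=[C:2]=[O:1].[CH:10]#[CH:8]>>C[c:4]1[o:9][cH:10][cH:8][c:2](=[O:1])[c:3]1C1CCC1` and the eye goes to C2, the middle carbon of the ketene. The step drawn here, read from left to right, is a [4+2] cycloaddition of an alpha-oxoketene with an alkyne to a 4H-pyran-4-one. Partner A is `C[C:4](=[O:9])[C:3](=[C:2]=[O:1])C1CCC1`, which bears O1, C2, C3, C4 and O9, and partner B is `[CH:10]#[CH:8]`, which bears C8 and C10. Two bonds form, O9-C10 and C2-C8. O9 sits on C4 as a carbonyl oxygen, C4 is joined to C3, and C3 is joined to C2, so the chain from O9 to C2 has two open ends for the two alkyne carbons. The product has a six-membered ring. The methyl group stays on C4, the cyclobutyl group stays on C3, and O1 stays on C2 as a carbonyl oxygen.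

The forecaster reasoned that two cumulated double bonds and the acyl group beside it should make C2 the most electrophilic atom of partner A. It thought O9 would be only a weak nucleophile toward an alkyne carbon with no activation. The forecaster expected C2-C8 to be short at the transition state and O9-C10 to be long, with the oxygen only loosely engaged. The forecaster judged partner B a poor partner because it carried no activating group. It thought the methyl and cyclobutyl groups would give partner A only modest activation. The forecaster assumed that tightening the complex would cost entropy and add to the electronic barrier. The forecaster judged that these points should set the climb from the complex. The forecaster reasoned that forming the product ring should release a great deal of energy, so the transition state should come early.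

Now to the calculation, one item at a time. What do the two new bonds look like at the top of the climb? On the carbon side the computed structure has C2-C8 at 2.08 Å at the transition state. The forecast of 2.10 Å for C2-C8 is 0.02 Å longer than the calculated value and counts as a hit. The finished bond stands as C2-C8 at 1.47 Å at the product end of the path. On the oxygen side the optimised structure has O9-C10 at 2.16 Å at the transition state. The forecast of 2.55 Å for O9-C10 is 0.39 Å longer than the calculated value. Ring closure leaves O9-C10 at 1.35 Å at the product end of the path.

How far have the bonds come at that point? The bond orders are of Wiberg's kind, in the IAO basis and the charges are IAO charges, at B3LYP-D3(BJ)/def2-SVP. The bond order of O9-C10 at the transition state, 0.20, is smaller than that of C2-C8, 0.33. The old framework of partner A has C4-C3 with a bond order of 1.21 at the transition state, C3-C2 with a bond order of 1.41 and O9-C4 with a bond order of 1.60. At the ketene end the structure has C2-O1 with a bond order of 1.94. Partner B has C10-C8 with a bond order of 2.54. Measured as progress, O9-C10 stands at 17% of its change in bond order and C2-C8 stands at 31% of its change in bond order. The two forming bonds have made 24% of their change in bond order on average. The blind forecast that the transition state would be early holds: the saddle point is early.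

Charge moves between the two molecules as well. Partner B has given up 0.11 e of charge at the transition state, and partner A has taken up 0.11 e of charge at the transition state. The alkyne carbon bound for O9 shows a charge of -0.19 e on C10 at the reactant end of the path and then a charge of -0.05 e on C10 at the transition state. The other alkyne carbon shows a charge of -0.21 e on C8 at the reactant end of the path and then a charge of -0.25 e on C8 at the transition state.

Now the energy. Barriers are counted from the complex of the two partners; unless something else is named they are given in free energy (harmonic, 1 M), in the gas phase, at ωB97M-V/def2-TZVP//B3LYP-D3(BJ)/def2-SVP. For the whole step the calculation has a reaction energy in free energy (harmonic, 1 M) between the minima at the two ends of the path at ωB97M-V/def2-TZVP//B3LYP-D3(BJ)/def2-SVP in the gas phase that comes to -45.5 kcal/mol. Looking at the cost of bending the two molecules into shape, the electronic distortion energy of partner B at B3LYP-D3(BJ)/def2-SVP in the gas phase, 7.6 kcal/mol, is smaller than that of partner A, 17.8 kcal/mol.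

What does the surrounding medium do to the climb? Going from the gas phase to the SMD (solvation model based on density) continuum model of acetonitrile at B3LYP-D3(BJ)/def2-SVP, in electronic energy, raises the barrier, counted from the separated molecules, by 2.0 kcal/mol. Going from the gas phase to the SMD (solvation model based on density) continuum model of toluene at B3LYP-D3(BJ)/def2-SVP, in electronic energy, moves the barrier, counted from the separated molecules, by 1.0 kcal/mol, which counts as about the same.

Last comes the free-energy barrier, method by method. With the saddle point and the minima on both sides kept as optimised at B3LYP-D3(BJ)/def2-SVP, the barrier in free energy (harmonic, 1 M) above the complex of the two partners in the gas phase comes to 24.5 kcal/mol at B3LYP-D3(BJ)/def2-SVP, 22.7 kcal/mol at B3LYP-D3(BJ)/6-31G(d), 23.4 kcal/mol at PBE0-D3(BJ)/def2-SVP, 25.0 kcal/mol at PBE0-D3(BJ)/def2-TZVP and 30.8 kcal/mol at ωB97M-V/def2-TZVP. The blind forecast of 27.0 kcal/mol for the barrier in free energy (harmonic, 1 M) above the complex of the two partners at ωB97M-V/def2-TZVP//B3LYP-D3(BJ)/def2-SVP in the gas phase lies 3.8 kcal/mol under the calculated value.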